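Notes to self on this ring closure, starting from the drawing. The nitrogen compound `C/[N:7]=[N+:3](/C)[O-:2]` has three atoms that matter. N7 carries a methyl group and is double-bonded to N3. N3 carries the other methyl group and also O2. O2 is bonded only to N3. The formal plus charge stands on N3 and the formal minus on O2.

The other reactant is the alkene `[CH2:9]=[CH:5]C`. C5 is the carbon with the methyl group and one hydrogen, and C9 is the methylene end with its two hydrogens. The whole step with labels on is `C/[N:7]=[N+:3](/C)[O-:2].C[CH:5]=[CH2:9]>>C[N:7]1[N:3](C)[O:2][C@H:5](C)[CH2:9]1`.

The product is `C[C@@H:5]1[CH2:9][N:7](C)[N:3](C)[O:2]1`, a ring of five atoms. Going round it: N7, N3, O2, C5, C9, and back to N7. All three methyl groups stay where they were, on N7, N3 and C5. C5 is drawn as a stereocentre in the product, and the formal charges on N3 and O2 are gone.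

Reading the bonds off that: N7-C9 forms, joining the nitrogen to the methylene end. O2-C5 forms, joining the oxygen to the carbon with the methyl group. N7-N3 drops to a single bond, and C9-C5 drops to a single bond. N3-O2 is drawn single on both sides.

What is open? Where along the path does the transition state lie? Do N7-C9 and O2-C5 change together, or one after the other? And how high is the top of the path?

Conventions for these notes: bond orders are Wiberg bond orders in the IAO basis. For the energies, barriers are counted from the complex of the two partners; unless something else is named they are given in electronic energy, in the gas phase, at B3LYP-D3(BJ)/def2-SVP.

Now walk the path from the reactant end. The things to watch are the two gaps, nitrogen N7 to carbon C9 and oxygen O2 to carbon C5, and the energy beside them. At 26% of the stretch of the path in which the bonds change the electronic energy at B3LYP-D3(BJ)/def2-SVP in the gas phase is 22.1 kcal/mol above the complex of the two partners, with N7-C9 at 2.33 Å (bond order 0.17), O2-C5 at 2.24 Å (0.16).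

Next look at the top of the path. The computed transition state is endo, and its reacting atoms form a ring of five atoms. Where does it stand on the path? In the calculation, the transition state lies at 51% of the stretch of the path in which the bonds change, and judged by how far the bond changes have come, the transition state is central.

How high is it? The climb comes out as a barrier in electronic energy above the complex of the two partners at B3LYP-D3(BJ)/def2-SVP in the gas phase that comes to 29.2 kcal/mol. Right beside it stands a barrier in electronic energy above the complex of the two partners at ωB97M-V/def2-TZVP//B3LYP-D3(BJ)/def2-SVP in the gas phase that comes to 33.0 kcal/mol.

That leaves the order of the two new bonds. Along the path N7-C9 and O2-C5 change together, and the path runs in one stage. Bond by bond, N7-C9 is half changed at 53% of the stretch of the path in which the bonds change, and O2-C5 is half changed at 56% of that stretch.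

Then go to the product end and look at the same two bonds, now ring bonds of the five-membered product. At 100% of the stretch of the path in which the bonds change the electronic energy at B3LYP-D3(BJ)/def2-SVP in the gas phase is 3.1 kcal/mol below the complex of the two partners, with N7-C9 at 1.55 Å (bond order 0.95), O2-C5 at 1.54 Å (0.89).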